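I read the drawing first. The trifluoromethyl member is `c1ccc([N+:7](=[CH2:6])[O-:3])cc1.FC(F)(F)[CH:1]=[CH2:9]>>FC(F)(F)[C@@H:1]1[O:3][N:7](c2ccccc2)[CH2:6][CH2:9]1`. The formyl member is `c1ccc([N+:7](=[CH2:6])[O-:3])cc1.O=C[CH:1]=[CH2:9]>>O=C[C@@H:1]1[O:3][N:7](c2ccccc2)[CH2:6][CH2:9]1`. Both start from `[CH2:6]=[N+:7]([O-:3])c1ccccc1`, with a phenyl group on N7, O3 on that same nitrogen and the methylene end C6 bonded to it. The alkene partners are `[CH2:9]=[CH:1]C(F)(F)F` and `[CH2:9]=[CH:1]C=O`. The one change is the group on C1: trifluoromethyl in one member, formyl in the other. C1 is itself a reacting atom. O3-C1 forms and C6-C9 forms, which closes a ring of five atoms.

The forecaster reasoned that the formyl group would conjugate with the double bond and pull down the alkene's empty orbital. It reasoned that the trifluoromethyl group would act only by induction and lower that orbital less. The forecaster expected a weaker match with the nitrone for that partner. The forecaster concluded that the formyl member would have the lower barrier, and it guessed a size for the gap.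

What follows is electronic energy at ωB97M-V/def2-TZVP on geometries from B3LYP-D3(BJ)/def2-SVP in the gas phase, with each barrier counted from the separated molecules, wherever nothing else is named. Each member's transition state is the endo one; the exo paths are not compared here. On the direction of the effect: the blind forecast that the formyl member would have the lower barrier holds: the barrier in electronic energy above the separated molecules at ωB97M-V/def2-TZVP//B3LYP-D3(BJ)/def2-SVP in the gas phase for the formyl member, 5.8 kcal/mol, is lower than that for the trifluoromethyl member, 7.9 kcal/mol. The blind forecast of 4.0 kcal/mol for the gap by which the formyl member would lie below the other, both barriers taken in electronic energy above the separated molecules at ωB97M-V/def2-TZVP//B3LYP-D3(BJ)/def2-SVP in the gas phase, came out 1.9 kcal/mol too large, which counts as a hit. Between the two members, the barrier in electronic energy above the separated molecules at ωB97M-V/def2-TZVP//B3LYP-D3(BJ)/def2-SVP in the gas phase of the trifluoromethyl member lies 2.1 kcal/mol above that of the formyl member.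

Now I go to the saddle points. The charges are IAO charges and the bond orders are of Wiberg's kind, in the IAO basis, at B3LYP-D3(BJ)/def2-SVP. The transition state is early in both members. The group stands on C1. The bond to ask about is O3-C1, then its partner C6-C9. C6-C9 is further along than O3-C1 at the transition state of the formyl member. How evenly do the two bonds change? The synchronicity at the transition state of the formyl member, 0.64, is smaller than that at the transition state of the trifluoromethyl member, 0.84. I turn to the terminal alkene carbon. The charge on C9 at the transition state of the formyl member, -0.26 e, is more positive than that at the transition state of the trifluoromethyl member, -0.29 e. I check the remaining reacting atoms and the mean progress. The two members are about the same in the mean share of their change in bond order that the two forming bonds have made, the charge on C6, the charge on O3 and the charge on C1, all at the transition state.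

Where does the step end? I look at the products, `FC(F)(F)[C@H:1]1[CH2:9][CH2:6][N:7](c2ccccc2)[O:3]1` and `O=C[C@H:1]1[CH2:9][CH2:6][N:7](c2ccccc2)[O:3]1`, each a five-membered ring with the varied group on C1, and C1 bonded to O3. The reaction energy in electronic energy between the separate, relaxed molecules of the two sides at ωB97M-V/def2-TZVP//B3LYP-D3(BJ)/def2-SVP in the gas phase for the formyl member, -37.3 kcal/mol, is higher than that for the trifluoromethyl member, -39.3 kcal/mol. One comparison of the barriers remains. The barrier in electronic energy above the separated molecules at B3LYP-D3(BJ)/def2-SVP in the gas phase for the formyl member, -2.1 kcal/mol, is lower than that for the trifluoromethyl member, 0.8 kcal/mol.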